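`N#CC[C:2]#[N+:3][S-:5].C/[CH:6]=[N:4]/c1ccc(F)cc1>>C[C@H:6]1[S:5][N:3]=[C:2](CC#N)[N:4]1c1ccc(F)cc1`

`FC(F)[C:2]#[N+:3][S-:5].C/[CH:6]=[N:4]/c1ccc(F)cc1>>C[C@H:6]1[S:5][N:3]=[C:2](C(F)F)[N:4]1c1ccc(F)cc1`

The two reactions shown share their class: either one, taken from left to right as drawn, is a 1,3-dipolar cycloaddition of a nitrile sulfide to an imine.

The one change between the cyanomethyl member and the difluoromethyl member is the group on C2: a cyanomethyl group in the first, a difluoromethyl group in the second. In both members the left-hand side holds two separate molecules. One is the nitrile sulfide, a chain of C2, N3 and S5, with a triple bond C2-N3, a formal plus charge on N3 and a formal minus charge on S5. The other is the imine, with a double bond N4-C6, a methyl group on C6 and a fluorophenyl ring on N4. The right-hand side holds one neutral molecule with a five-membered ring. That ring runs through C2, N3, S5, C6 and N4. It has two new bonds, C2-N4 and S5-C6. C2-N3 is a double bond on the right-hand side, and N4-C6 is a single bond there. No link between two atoms is lost outright. The changed group stands directly on C2, an atom whose bonds change, on both sides of the arrow. In the cyanomethyl member a methylene carbon is bonded to C2, and the cyano group stands on that methylene carbon. In the difluoromethyl member the carbon bonded to C2 carries both fluorines.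

Neither the kind of energy nor the level changes: each number is an electronic reaction energy at B3LYP-D3(BJ)/def2-SVP; lower means more negative or less positive, and a lower member is named only where the two differ by more than 1.0 kcal/mol; either member's reaction energy is a difference between the separate, relaxed molecules of the two sides: right-hand side less left-hand side; the same structures, those optimised in the gas phase, are used in both media.

In the gas phase, -47.3 kcal/mol is computed as the reaction energy of the cyanomethyl member, -47.7 kcal/mol as that of the difluoromethyl member; neither is named as the lower, since 0.4 kcal/mol is too close to call.

In a conductor-like polarizable continuum model of acetonitrile the reaction energy of the cyanomethyl member is -43.2 kcal/mol and that of the difluoromethyl member -45.8 kcal/mol, so that the difluoromethyl member lies 2.6 kcal/mol lower.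

The difluoromethyl member's reaction energy less the cyanomethyl member's equals the energy of an exchange on paper, in which the difluoromethyl member's reaction runs forwards and the cyanomethyl member's backwards.

The cyanomethyl member's reaction energy shifts by +4.1 kcal/mol between the gas phase and the conductor-like model of acetonitrile; the difluoromethyl member's shifts by +1.9 kcal/mol; that takes the difference from -0.4 kcal/mol to -2.6 kcal/mol: a change of 2.2 kcal/mol.

For this class the count runs over 67 pairs, which draw on 56 reactions: a reaction energy shifts by 2.6 kcal/mol in the median, a difference by 1.8 kcal/mol (sizes only); eight in ten differences change by 2.4 kcal/mol at most; a lower member is named in the gas phase in 51 pairs; in the conductor-like model of acetonitrile that member stays lower in 48, gives way in 1, and the call is too close in 2; this pair was itself counted.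

On a further pair from this class, estimate the difference in the conductor-like model of acetonitrile by the one in the gas phase; eight times out of ten the two lie within 2.4 kcal/mol; in 48 of the 51 ranked pairs the lower member stays the same; for a single reaction energy the median shift is 2.6 kcal/mol, above the difference's 1.8 kcal/mol yet under two times that; agreement between the two settings is counted; the accuracy of the continuum model is a separate matter.

The rule, applied to this pair, misses by 2.2 kcal/mol, within the 2.4 kcal/mol allowed; in the gas phase no lower member can be named, while in the conductor-like model of acetonitrile the difluoromethyl member lies lower.

How often such an estimate holds was counted on some computed cases of the class; for further cases it may hold less often.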